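Two bonds have to form in `O=[S:8](C(F)F)C(F)F.Fc1c(F)c(F)c([C:6](=[O:2])[O:3][OH:9])c(F)c1F>>O=[S:8](C(F)F)(C(F)F)=[O:9].Fc1c(F)c(F)c([C:6]([OH:2])=[O:3])c(F)c1F`, S8-O9 and H9-O2, and two have to break, O9-H9 and O9-O3. As drawn, from left to right, this step is an oxidation of a sulfoxide to a sulfone by a peracid. The barrier is computed for the neutral sulfoxide and the neutral peracid in the gas phase, so it gives no rate, and this step alone does not show how a sulfoxide compares with its sulfide. Partner A is `O=[S:8](C(F)F)C(F)F`, which bears S8, and partner B is `[O:2]=[C:6]([O:3][OH:9])c1c(F)c(F)c(F)c(F)c1F`, which bears O2, O3, C6, H9 and O9. S8 carries two difluoromethyl groups beside its own oxygen. C6 stands on a benzene ring with five fluorines; it holds O2 as a carbonyl oxygen and O3, which is bonded to O9, and O9 carries H9. As drawn, O3-C6 rises to a double bond and C6-O2 drops to a single bond.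

Does O9 go across in a single move, or does the path stop at an intermediate on the way? The path runs in one stage, and its saddle point has a single imaginary frequency of 377i cm-1. Which bonds carry that motion? Of the stretching of the four forming and breaking bonds in the imaginary mode, O9-O3 makes up 52%, and of the stretching of the four forming and breaking bonds in the imaginary mode, S8-O9 makes up 43%.

What does the structure look like at that point? The optimised geometry has S8-O9 at 2.01 Å and H9-O2 at 1.61 Å and O9-H9 at 1.02 Å and O9-O3 at 1.83 Å at the transition state. The peracid starts out with O9-O3 at 1.43 Å at the reactant end of the path and O9-H9 at 0.99 Å. The two products finish with S8-O9 at 1.48 Å at the product end of the path and H9-O2 at 0.99 Å.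

For a yardstick, by bond order is meant the Wiberg bond order in the IAO basis, by charge the IAO charge, at B3LYP-D3(BJ)/def2-SVP. How far has each bond come? O9-O3 stands at 51% of its change in bond order at the transition state, and S8-O9 stands at 36% of its change in bond order. H9-O2 stands at 14% of its change in bond order, and O9-H9 stands at 13% of its change in bond order. Does the hydrogen's move off O9 run alongside the loss of O9-O3? Along the path O9-H9 lags behind O9-O3, and along the path H9-O2 and O9-H9 change together. And the four bonds as a group? On average the four forming and breaking bonds stand at 29% of their change in bond order at the transition state. Where does that put the transition state between the two ends? The saddle point is early.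

Which partner hands over electrons on the way there? Partner A has given up 0.42 e of charge at the transition state. On the orbital side, the gap from the HOMO of partner B to the LUMO of partner A at B3LYP-D3(BJ)/def2-SVP, 7.2 eV, is larger than the gap from the HOMO of partner A to the LUMO of partner B at B3LYP-D3(BJ)/def2-SVP, 4.8 eV.

How high is the climb, then? The setting, unless another is named: electronic energy, M06-2X/def2-TZVP//B3LYP-D3(BJ)/def2-SVP, the gas phase, with a barrier measured from the separated molecules. For this step the calculation gives a barrier that comes to 27.9 kcal/mol in electronic energy above the separated molecules at M06-2X/def2-TZVP//B3LYP-D3(BJ)/def2-SVP in the gas phase. And where does the step end? It closes with a reaction energy of -63.9 kcal/mol in electronic energy between the separate, relaxed molecules of the two sides at M06-2X/def2-TZVP//B3LYP-D3(BJ)/def2-SVP in the gas phase. M06-2X/def2-TZVP puts this step's barrier too high: on the same geometries ωB97M-V/def2-TZVP gives 24.3 kcal/mol.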